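`O=C(O)/[C:5]([OH:1])=[CH:4]/C[CH:8]=[O:9]`

A: On seeing the structures the forecaster thought of an intramolecular addition in which the enol carbon C4 would attack the aldehyde carbon C8. Here is the starting material, `O=C(O)/[C:5]([OH:1])=[CH:4]/C[CH:8]=[O:9]`, and here the product, `O=C(O)[C:5](=[O:1])[CH:4]1C[CH:8]1[OH:9]`.

B: Let me read the drawing. The hydroxyl group on C5 carries H1, and C4 is joined to C8 through one methylene group. In the product the former H1 stands on O9, and C4, the methylene carbon and C8 make a ring of three carbons.

A: Yes. The C8-C4 bond forms, the O9-H1 bond forms, and the O1-H1 bond breaks. C5-C4 drops to a single bond, C5-O1 rises to a double bond, and C8-O9 drops to a single bond.

B: And the reacting atoms at the saddle point?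

A: O1, C5, C4, C8, O9 and H1 form a ring of six atoms there. The forecaster judged that such a cyclic shift of electrons should be easy in itself. It reasoned that the closing of the small carbon ring would decide the energetics.

B: What did that mean for the barrier?

A: The forecaster argued that the carbon skeleton would have to bend into acute angles at the saddle point, so the barrier should stand high. It thought the acid group on C5 would weaken the enol as a nucleophile. It expected no help from the surroundings for the polarised oxygens.

B: And the look of the saddle point?

A: The forecaster assumed that the product would pay the whole cost of the small ring. It expected a late transition state for that reason. The new carbon-carbon contact should then be rather short, and the proton was expected to be stretched away from O1 on its way to O9.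

B: Good. Then geometry before energy. How close are the two carbons?

A: The optimised saddle point has C8-C4 at 2.01 Å at the transition state, and the closed ring shows C8-C4 at 1.58 Å at the product end of the path. The blind forecast of 1.95 Å for C8-C4 at the transition state was 0.06 Å too short, which counts as a hit.

B: Now the proton. Where does it start?

A: The enol begins with O1-H1 at 0.99 Å at the reactant end of the path. At the top of the path the calculation finds O1-H1 at 1.42 Å at the transition state. On that distance, the forecast of 1.20 Å for O1-H1 was 0.22 Å too short.

B: What about its other side, toward the aldehyde oxygen?

A: There O9-H1 at the transition state, 1.06 Å, is shorter than O1-H1, 1.42 Å.

B: Lengths are one measure. I would like bond orders too, once you tell me how they are defined.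

A: For what comes next, charges are IAO charges and bond orders are Wiberg bond orders in the IAO basis. The carbon-carbon contact carries a C8-C4 bond order of 0.39 at the transition state, and the proton shows an O9-H1 bond order of 0.60 beside an O1-H1 bond order of 0.26.

B: How far has each bond come, then?

A: C8-C4 has made 48% of its change in bond order. For the proton, O9-H1 has made 70% of its change in bond order, and O1-H1 has made 70% of its change in bond order.

B: And over all three?

A: On average the three forming and breaking bonds stand at 63% of their change in bond order. As to where the saddle point lies, the blind forecast that the transition state would be late holds: the transition state is late.

B: Do the bonds change in separate phases?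

A: Along the path the bonds change in one stage, with a synchronicity of 0.88 at the transition state.

B: That leaves the height. State your convention before you give it.

A: Gladly: barriers are counted from the minimum at the reactant end of the path; unless something else is named they are given in electronic energy, in the gas phase, at B3LYP-D3(BJ)/def2-SVP. The product end lies at a reaction energy of 10.9 kcal/mol in electronic energy between the minima at the two ends of the path at B3LYP-D3(BJ)/def2-SVP in the gas phase.

B: And the climb itself?

A: The computed path has a 16.3 kcal/mol barrier in electronic energy above the minimum at the reactant end of the path at B3LYP-D3(BJ)/def2-SVP in the gas phase. The blind forecast of 40.0 kcal/mol for the barrier in electronic energy above the minimum at the reactant end of the path at B3LYP-D3(BJ)/def2-SVP in the gas phase was 23.7 kcal/mol too high.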